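`[CH:4]#[N+:6][NH-:3].CC(=O)C1=CC(=O)[CH:7]=[CH:9]C1=O`

The first thing the forecaster thought on seeing the structures was that the alkene would be strongly electron-poor. What do the drawings show? Each of C7 and C9 is bonded to a ring carbonyl carbon, and an acetyl group stands on the other double bond of the six-membered ring. Partner A is `[CH:4]#[N+:6][NH-:3]`, which bears N3, C4 and N6, and partner B is `CC(=O)C1=CC(=O)[CH:7]=[CH:9]C1=O`, which bears C7 and C9. As drawn, from left to right, this step is a 1,3-dipolar cycloaddition of a nitrile imine to an alkene. Two bonds must form, C4-C9 and N3-C7, closing a new ring of five atoms as drawn.

The forecaster pictured partner A as an electron-rich donor giving electrons into the low-lying empty orbital of partner B. It reasoned that this match of a good donor with a very good acceptor should set the barrier. The forecaster expected the carbon end of the dipole to carry the larger orbital coefficient and to lead. It thought that C4-C9 should therefore be the shorter forming bond at the transition state and that N3-C7 should lag. The forecaster argued that a strongly exothermic reaction should place the transition state on the reactant side of the path, with both forming bonds still long. It concluded that the transition state should be early.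

A sceptic starts with what has to be established. Is there one barrier to ask about, or several? The path has a single stage. What must be known of the partners before they meet? Their frontier orbitals come next. The calculation places the HOMO of partner A at -6.5 eV at B3LYP-D3(BJ)/def2-SVP and the LUMO of partner B at -4.1 eV at B3LYP-D3(BJ)/def2-SVP. Which pairing of filled and empty orbital has the narrower gap? The gap from the HOMO of partner A to the LUMO of partner B at B3LYP-D3(BJ)/def2-SVP, 2.5 eV, is smaller than the gap from the HOMO of partner B to the LUMO of partner A at B3LYP-D3(BJ)/def2-SVP, 6.7 eV.

Heights need a reference. The level is ωB97M-V/def2-TZVP//B3LYP-D3(BJ)/def2-SVP in the gas phase and the energies are given in electronic energy with zero-point energy, unless something else is named; a barrier is counted from the separated molecules. How much does the whole step release? The calculation arrives at a reaction energy in electronic energy with zero-point energy between the separate, relaxed molecules of the two sides at ωB97M-V/def2-TZVP//B3LYP-D3(BJ)/def2-SVP in the gas phase that comes to -58.0 kcal/mol. What does it cost to bend each partner into the shape of the saddle point? The electronic distortion energy of partner B at B3LYP-D3(BJ)/def2-SVP in the gas phase, 3.4 kcal/mol, is smaller than that of partner A, 10.8 kcal/mol. And what do the bent partners win back from each other? They meet with an electronic interaction energy of -17.8 kcal/mol between the two distorted partners at the transition state at B3LYP-D3(BJ)/def2-SVP in the gas phase.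

How high, then, is the climb? The first figure is a barrier in electronic energy with zero-point energy above the complex of the two partners at ωB97M-V/def2-TZVP//B3LYP-D3(BJ)/def2-SVP in the gas phase that comes to 8.2 kcal/mol. Next comes a barrier in electronic energy with zero-point energy above the separated molecules at ωB97M-V/def2-TZVP//B3LYP-D3(BJ)/def2-SVP in the gas phase that comes to 1.1 kcal/mol. The blind forecast of 8.5 kcal/mol for the barrier in electronic energy with zero-point energy above the separated molecules at ωB97M-V/def2-TZVP//B3LYP-D3(BJ)/def2-SVP in the gas phase was 7.4 kcal/mol too high.

Where do the atoms stand at the top? Each forming bond needs its own answer. The optimised structure has C4-C9 measuring 2.28 Å at the transition state, against C4-C9 measuring 1.53 Å at the product end of the path. The blind forecast of 2.20 Å for C4-C9 at the transition state was 0.08 Å too short, which counts as a hit. The second bond needs the same check. The calculation has N3-C7 measuring 2.39 Å, against N3-C7 measuring 1.47 Å at the product end of the path. The blind forecast of 2.60 Å for N3-C7 at the transition state was 0.21 Å too long.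

Distances alone are one measure, and a sceptic wants another. The bond orders are of Wiberg's kind, in the IAO basis and the charges are IAO charges, at B3LYP-D3(BJ)/def2-SVP. What values do the forming bonds reach? The bond order of C4-C9 at the transition state, 0.26, and that of N3-C7, 0.21, are about the same. The bonds present in the reactants count as well, and the saddle point shows a bond order of 2.14 for C4-N6 at the transition state, a bond order of 1.55 for C9-C7 and a bond order of 1.50 for N6-N3. How much of the way has each new bond travelled? C4-C9 stands at 26% of its change in bond order, and N3-C7 stands at 21% of its change in bond order. On average the two forming bonds stand at 24% of their change in bond order. The blind forecast that the transition state would be early holds: this is an early transition state.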